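Start with the groups on the reacting atoms, and read them off this drawing: `C[C:3]([CH3:4])=[C:5](C)[N-:1][N+:2]#[C:8]c1ccoc1>>C[C:3](=[CH2:4])/[C:5](C)=[N:1]\[N:2]=[CH:8]\c1ccoc1`. What sits at C8? A furan ring, joined through a ring carbon that has no bond to the ring oxygen, and C8 has a triple bond to N2. N2 carries the formal positive charge and N1 the formal negative charge. What sits at the other end of the molecule? N1 is bonded to C5, which bears a methyl group and has a double bond to C3. C3 bears two methyl groups, and one of them is C4, which holds H4.

The step drawn here, read from left to right, is a [1,6] shift of hydrogen from a methyl group, cis to the dipole on the far carbon of the vinyl group, to the nitrile carbon of an N-vinyl nitrile imine, giving an azine. This shift is one of two rival steps of this nitrile imine, and this calculation does not show it to beat the other, ring closure to a 4H-pyrazole.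

Which bonds change, then? The H4-C4 bond breaks and the H4-C8 bond forms. C4-C3 rises to a double bond, C3-C5 drops to a single bond, and C5-N1 rises to a double bond. N2-C8, a triple bond in the reactant, is a double bond in the product. And what do you find new in the product? C4 is a methylene end, C8 bears the former H4 beside the furan ring, and the formal charges are gone.

Both barriers are electronic energies in the gas phase, counted from the reactant at its lowest located minimum, on geometries from B3LYP-D3(BJ)/def2-SVP. At M06-2X/def2-TZVP this step's barrier is 26.9 kcal/mol, at ωB97M-V/def2-TZVP 25.0 kcal/mol: a move by -1.9 kcal/mol. Over 99 steps of the class, computed alike, that change has a median of -1.9 kcal/mol; its middle eight tenths run from -3.8 kcal/mol to -1.4 kcal/mol: this step lies inside that span. An estimate for a next step of the class computed alike: its barrier at M06-2X/def2-TZVP and the class's median on top, 1.9 kcal/mol either way, for the barrier at ωB97M-V/def2-TZVP; eight of ten or more of the counted steps bear that out. By themselves this step's two barriers differ by 1.9 kcal/mol; after the median is added the sum, 25.0 kcal/mol, stands 0.0 kcal/mol away, within the allowance. This step is one of the 99 steps counted.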